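The forecaster thought at once of a cycloaddition in which the two molecules would close a ring in a single act. The drawn structures allow that reading: partner A is `[N-:7]=[N+:4]=[CH:6]c1ccccc1`, which bears N4, C6 and N7, and partner B is `[CH2:3]=[CH:1]SC`, which bears C1 and C3. C6 is the carbon that bears the phenyl ring, N7 is the terminal nitrogen, C3 is the methylene end of the alkene, and C1 is the carbon that carries the methylthio group. In the product C6-C3 forms and N7-C1 forms, and the five reacting atoms make up a five-membered ring.

On the height of the climb, the forecaster reasoned that the phenyl group would stabilise partner A and make it somewhat sluggish. It reasoned further that the methylthio group would enrich the alkene in electrons, and that such an alkene should offer a nucleophilic partner no particular help. Against this, the forecaster held that the diazo compound would be reactive in itself and that the ring closure should release much energy. The barrier was therefore expected to be neither very low nor very high.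

On the geometry, the forecaster argued that partner A would react mainly through an occupied orbital centred on its carbon end. It thought that the sulfur substituent would push electron density toward the methylene carbon. The carbon-carbon contact was therefore expected to be the tighter of the two at the saddle point, and the nitrogen-carbon contact was expected to remain the longer one. The forecaster reasoned that a ring closure releasing this much energy should have its saddle point early, with both new bonds still long.

Now the calculation. The geometry of the saddle point comes before any energy, and there the calculation gives C6-C3 at 2.18 Å and N7-C1 at 2.30 Å at the transition state. For reference, the finished ring shows a C6-C3 distance of 1.55 Å at the product end of the path and an N7-C1 distance of 1.49 Å. To describe how far the bonding has come, by bond order is meant the Wiberg bond order in the IAO basis, by charge the IAO charge, at B3LYP-D3(BJ)/def2-SVP. By that measure, the two forming bonds have made 34% of their change in bond order on average at the transition state. As for the course of the path, along the path the bonds change in one stage.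

For the energies, the level is M06-2X/def2-TZVP//B3LYP-D3(BJ)/def2-SVP in the gas phase and the energies are given in electronic energy, unless something else is named; a barrier is counted from the separated molecules. The calculation gives a barrier of 16.8 kcal/mol in electronic energy above the separated molecules at M06-2X/def2-TZVP//B3LYP-D3(BJ)/def2-SVP in the gas phase. For the whole step it gives a reaction energy of -31.8 kcal/mol in electronic energy between the separate, relaxed molecules of the two sides at M06-2X/def2-TZVP//B3LYP-D3(BJ)/def2-SVP in the gas phase.

The guesses can now be taken one at a time. On the position of the saddle point, the blind forecast that the transition state would be early holds: the saddle point is early. For the carbon-carbon contact, the blind forecast of 2.20 Å for C6-C3 at the transition state came out 0.02 Å too long, which counts as a hit. For the nitrogen-carbon contact, the forecast of 2.50 Å for N7-C1 came out 0.20 Å too long. On the energy, the blind forecast of 14.0 kcal/mol for the barrier in electronic energy above the separated molecules at M06-2X/def2-TZVP//B3LYP-D3(BJ)/def2-SVP in the gas phase came out 2.8 kcal/mol too low.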